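A: Both reactants, `COC(=O)[C:8]1=[CH:3][CH2:1][O:7][C:4](=O)[C@@H:2]1C` and `C[C@H:2]1[C:4](=O)[O:7][CH2:1][CH:3]=[C:8]1F`, are six-membered rings with one ring oxygen, one ring carbonyl and one methyl group, and both give carbon dioxide and a diene. In both, C2-C4 and C1-O7 break. C2-C8, C3-C1 and O7-C4 each rise to a double bond, and C8-C3 drops to a single bond. What differs is the group on C8: methoxycarbonyl in one member, fluoro in the other.

B: Where does C8 stand relative to the reacting atoms?

A: C8 neither gains nor loses a bond as drawn. It is joined to C2, the atom that loses C2-C4, and to C3.

B: What does the swap do to the barrier, and does it reach C1-O7 at the other end of the ring?

A: Take the barrier now. The level is ωB97M-V/def2-TZVP//B3LYP-D3(BJ)/def2-SVP in the gas phase and the energies are given in electronic energy, unless something else is named; a barrier is counted from the reactant at its lowest located minimum. Across the pair, going from the fluoro member to the methoxycarbonyl member raises the barrier in electronic energy above the reactant at its lowest located minimum at ωB97M-V/def2-TZVP//B3LYP-D3(BJ)/def2-SVP in the gas phase by 7.3 kcal/mol, from 47.0 kcal/mol to 54.3 kcal/mol.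

B: And at the level of the geometries themselves?

A: The barrier in electronic energy above the reactant at its lowest located minimum at B3LYP-D3(BJ)/def2-SVP in the gas phase for the methoxycarbonyl member, 47.2 kcal/mol, is higher than that for the fluoro member, 41.7 kcal/mol. Now the transition states, for which bond orders are Wiberg bond orders in the IAO basis and charges are IAO charges, at B3LYP-D3(BJ)/def2-SVP. The group stands next to C2, and the bond to ask about is C2-C4.

B: Which has come further in the methoxycarbonyl member, C2-C4 or C1-O7?

A: At the transition state of the methoxycarbonyl member, C2-C4 is less advanced than C1-O7.

B: And in the fluoro member?

A: C1-O7 is further along than C2-C4 at the transition state of the fluoro member, and the transition state is central in both members.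

B: How do the two breaking bonds compare across the pair?

A: The two members are about the same in the C2-C4 distance, the C1-O7 distance, the charge on C1 and the charge on C4, all at the transition state.

B: What differs at the reacting atoms, then?

A: Start at C2, the neighbour of C8: the charge on C2 at the transition state of the methoxycarbonyl member, -0.16 e, is more positive than that at the transition state of the fluoro member, -0.20 e. At the oxygen end of the ring, the charge on O7 at the transition state of the fluoro member, -0.44 e, is more negative than that at the transition state of the methoxycarbonyl member, -0.41 e.

B: Where does each step end?

A: With carbon dioxide and the diene apart, the reaction energy in electronic energy between the separate, relaxed molecules of the two sides at ωB97M-V/def2-TZVP//B3LYP-D3(BJ)/def2-SVP in the gas phase for the methoxycarbonyl member, 4.2 kcal/mol, is higher than that for the fluoro member, 0.2 kcal/mol.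

B: Does the charge on C2 go along with the barrier here?

A: In this pair the lower barrier in electronic energy above the reactant at its lowest located minimum at ωB97M-V/def2-TZVP//B3LYP-D3(BJ)/def2-SVP in the gas phase goes with the more negative charge on C2 at the transition state.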